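`COc1cc[n:4][c:8]([N:9]=[N+:6]=[N-:7])c1`

Start with the drawn starting material. It has a six-membered ring with one ring nitrogen, and a methoxy group stands on the carbon opposite that nitrogen. The ring nitrogen is N4. Its neighbour C8 carries the azide group, a chain of three nitrogens with N9 bonded to C8, N6 in the middle and N7 at the free end. N4 and N9 are both bonded to C8.

The step as drawn is `COc1cc[n:4][c:8]([N:9]=[N+:6]=[N-:7])c1>>COc1cc[n:4]2[c:8](c1)[n:9][n:6][n:7]2`.

As drawn, from left to right, this step is an azide-tetrazole ring closure.

The one new bond is N4-N7, and it closes a ring. The product has a second ring of five atoms, sharing an edge with the first. C8-N9 and N6-N7 stay in place and become part of that new ring.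

Three things are open. How high is the climb from the open chain to the closed ring? How much does that figure move when the energy method is swapped? And where does the step finish, compared with where it started?

One saddle point can be quoted as several numbers, all of them correct, and the terms have to come before the figure. Here, barriers are counted from the reactant at its lowest located minimum; unless something else is named they are given in electronic energy, in the gas phase, at ωB97M-V/def2-TZVP//B3LYP-D3(BJ)/def2-SVP. The climb to the saddle point comes out as a barrier of 19.6 kcal/mol in electronic energy above the reactant at its lowest located minimum at ωB97M-V/def2-TZVP//B3LYP-D3(BJ)/def2-SVP in the gas phase.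

A careful reader next asks what happens to that figure when the structures stay put and only the energy method is swapped. Side by side, the barrier in electronic energy above the reactant at its lowest located minimum in the gas phase, always with the saddle point and the minima on both sides as optimised at B3LYP-D3(BJ)/def2-SVP, comes to 20.1 kcal/mol at B3LYP-D3(BJ)/def2-SVP, 20.0 kcal/mol at B3LYP-D3(BJ)/def2-TZVP, 22.1 kcal/mol at M06-2X/6-311+G(d,p), 23.1 kcal/mol at M06-2X/def2-TZVP and 19.6 kcal/mol at ωB97M-V/def2-TZVP.

Each of these can be set against the method that produced the structures. For the closest relative of that method, in electronic energy in the gas phase, the change from B3LYP-D3(BJ)/def2-SVP to B3LYP-D3(BJ)/def2-TZVP//B3LYP-D3(BJ)/def2-SVP moves the barrier, counted from the reactant at its lowest located minimum, by 0.0 kcal/mol, which counts as about the same. The next comparison is with a different functional. Here, in electronic energy in the gas phase, the change from B3LYP-D3(BJ)/def2-SVP to M06-2X/6-311+G(d,p)//B3LYP-D3(BJ)/def2-SVP raises the barrier, counted from the reactant at its lowest located minimum, by 2.0 kcal/mol. One comparison remains. In electronic energy in the gas phase, the change from B3LYP-D3(BJ)/def2-SVP to M06-2X/def2-TZVP//B3LYP-D3(BJ)/def2-SVP raises the barrier, counted from the reactant at its lowest located minimum, by 3.1 kcal/mol.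

That leaves the end of the path.

The step has a reaction energy in electronic energy between the minima at the two ends of the path at ωB97M-V/def2-TZVP//B3LYP-D3(BJ)/def2-SVP in the gas phase that comes to -4.3 kcal/mol.

The calculation also shows a reaction energy in electronic energy between the minima at the two ends of the path at B3LYP-D3(BJ)/def2-SVP in the gas phase that comes to 1.4 kcal/mol.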